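What happens to the barrier of the cycloaddition `C[C:5]#[N+:2][O-:6].CCO[C:1]#[CH:9]>>CCO[c:1]1[o:6][n:2][c:5](C)[cH:9]1` when the ethoxy group on C1 is replaced by the dimethoxyboryl group, as in `C[C:5]#[N+:2][O-:6].COB(OC)[C:1]#[CH:9]>>COB(OC)[c:1]1[o:6][n:2][c:5](C)[cH:9]1`?

As drawn, the dipole `C[C:5]#[N+:2][O-:6]` carries a methyl group on C5, with N2 between C5 and O6. The alkyne is `CCO[C:1]#[CH:9]` in the ethoxy member and `COB(OC)[C:1]#[CH:9]` in the dimethoxyboryl member. The group that varies sits directly on C1, an atom that gains a bond: it is attached through oxygen in one member and through boron in the other. The other alkyne carbon, C9, carries hydrogen in both. Two new bonds form, C5-C9 and O6-C1, and they close the five-membered rings of `CCOc1cc(C)no1` and `COB(OC)c1cc(C)no1`.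

The forecaster reasoned that the ethoxy group would make the alkyne electron-rich and lift its filled orbital, with the larger lobe on C9. That filled orbital should pair with the empty orbital of the dipole, expected to have its larger lobe on C5. The forecaster judged this pairing to suit the new bonds C5-C9 and O6-C1. The dimethoxyboryl group was thought to work the other way, its empty boron orbital pulling on the triple bond and lowering the empty orbital of the alkyne. The forecaster argued that the filled orbital of the dipole would then pair with that empty orbital, and that this pairing would favour oxygen on C9. The boryl alkyne should then reach these bonds with a mismatched polarization. The forecaster concluded that the ethoxy member would have the lower barrier, and it guessed how wide the gap would be.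

Here the level is ωB97M-V/def2-TZVP//B3LYP-D3(BJ)/def2-SVP in the gas phase, energies are told in electronic energy and a barrier is measured from the separated molecules, save where something else is named. The blind forecast that the ethoxy member would have the lower barrier does not hold: the barrier in electronic energy above the separated molecules at ωB97M-V/def2-TZVP//B3LYP-D3(BJ)/def2-SVP in the gas phase for the ethoxy member, 13.5 kcal/mol, is higher than that for the dimethoxyboryl member, 11.7 kcal/mol. On the size of the difference, the blind forecast of 2.5 kcal/mol for the gap by which the ethoxy member would lie below the other, both barriers taken in electronic energy above the separated molecules at ωB97M-V/def2-TZVP//B3LYP-D3(BJ)/def2-SVP in the gas phase, came out 4.3 kcal/mol too large. Computed side by side, the barrier in electronic energy above the separated molecules at ωB97M-V/def2-TZVP//B3LYP-D3(BJ)/def2-SVP in the gas phase of the ethoxy member lies 1.8 kcal/mol above that of the dimethoxyboryl member. The calculation also finds that the barrier in electronic energy above the separated molecules at B3LYP-D3(BJ)/def2-SVP in the gas phase for the ethoxy member, 8.3 kcal/mol, is higher than that for the dimethoxyboryl member, 6.5 kcal/mol. At the far end of the step, the reaction energy in electronic energy between the separate, relaxed molecules of the two sides at ωB97M-V/def2-TZVP//B3LYP-D3(BJ)/def2-SVP in the gas phase for the ethoxy member, -93.9 kcal/mol, is lower than that for the dimethoxyboryl member, -80.1 kcal/mol.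

Now the transition states. By bond order is meant the Wiberg bond order in the IAO basis, by charge the IAO charge, at B3LYP-D3(BJ)/def2-SVP. The transition state is early in both members. The varied group stands on C1. The bond to ask about is therefore O6-C1. In the optimised structures, O6-C1 at the transition state of the dimethoxyboryl member, 2.52 Å, is shorter than that bond at the transition state of the ethoxy member, 2.70 Å. The bond at the carbon end of the dipole, C5-C9, appears in the full sets of distances: the ethoxy member has lengths of 2.16 Å for C5-C9 and 2.70 Å for O6-C1 at the transition state of the ethoxy member, and the dimethoxyboryl member has lengths of 2.14 Å for C5-C9 and 2.52 Å for O6-C1 at the transition state of the dimethoxyboryl member. The two members are about the same in the C5-C9 distance and the charge on C5, all at the transition state.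

Then the charges on the alkyne carbons. On the carbon that bears the group, the charge on C1 at the transition state of the dimethoxyboryl member, -0.11 e, is more negative than that at the transition state of the ethoxy member, 0.19 e. At the terminal carbon, the charge on C9 at the transition state of the ethoxy member, -0.34 e, is more negative than that at the transition state of the dimethoxyboryl member, -0.22 e. On the oxygen of the dipole, the charge on O6 at the transition state of the dimethoxyboryl member, -0.32 e, is more positive than that at the transition state of the ethoxy member, -0.40 e.

Does the charge on O6 at the transition state go along with the barrier?

In this pair the lower barrier in electronic energy above the separated molecules at ωB97M-V/def2-TZVP//B3LYP-D3(BJ)/def2-SVP in the gas phase goes with the less negative charge on O6 at the transition state.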